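Question: for the reaction `C[C:5](/[CH:2]=[C:1](/c1cccc(F)c1)[CH:7]=[CH2:8])=[C:9]=O>>C[C:5]1=[CH:2][C:1](c2cccc(F)c2)=[CH:7][CH2:8][C:9]1=O`, name the bonds that change, then follow the path from the reactant end to the product end and give the position and height of the transition state.

Answer: the reacting chain of the reactant `[CH2:8]=[CH:7]/[C:1](=[CH:2]\[C:5](C)=[C:9]=O)c1cccc(F)c1` is open and runs through C9, C5, C2, C1, C7 and C8. C9 carries the oxygen and is doubly bonded to C5. C5 carries the methyl group and is singly bonded to C2. C2 bears one hydrogen and is doubly bonded to C1. C1 carries the fluorophenyl group and also the vinyl group, whose inner carbon is C7 and whose methylene end is C8. One end of the chain is therefore the carbon of the ketene group, C9, and the other end is the methylene carbon, C8.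

The bond that forms is C9-C8. The product `C[C:5]1=[CH:2][C:1](c2cccc(F)c2)=[CH:7][CH2:8][C:9]1=O` carries a new six-membered ring. In the drawing, C5-C2 and C1-C7 rise to double bonds, while C9-C5, C2-C1 and C7-C8 drop to single bonds. The methyl group stays on C5, the fluorophenyl group stays on C1, and the oxygen stays on C9.

The step drawn here, read from left to right, is a six-electron ring closure of a dienylketene to a cyclohexa-2,4-dienone.

What follows is electronic energy at B3LYP-D3(BJ)/def2-SVP in the gas phase wherever nothing else is named, with each barrier counted from the minimum at the reactant end of the path. Bond orders are Wiberg bond orders in the IAO basis. The path has a single stage.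

The atoms to look at along the path are C9 and C8, the two ends of the bond that forms. 6% into the stretch of the path in which the bonds change, the electronic energy at B3LYP-D3(BJ)/def2-SVP in the gas phase stands at 3.3 kcal/mol above the minimum at the reactant end of the path; C9-C8 is 2.56 Å long (bond order 0.08).

Where does the transition state lie? The transition state comes at 38% of the stretch of the path in which the bonds change.

How far has the bond change come at that point? Judged by how far the bond change has come at the transition state, 25% (under 40% early, over 60% late), the transition state is early; the per cent of the stretch says where it lies on the way, which is another measure.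

How high does the transition state stand over the reactant end? The climb comes out as a barrier of 6.3 kcal/mol in electronic energy above the minimum at the reactant end of the path at B3LYP-D3(BJ)/def2-SVP in the gas phase. Beside it stands a barrier of 10.0 kcal/mol in electronic energy above the minimum at the reactant end of the path at ωB97M-V/def2-TZVP//B3LYP-D3(BJ)/def2-SVP in the gas phase.

At what point on the path has C9-C8 gone through the middle of its change? C9-C8 reaches half of its change at 55% of the stretch of the path in which the bonds change.

C9 and C8 remain the atoms to look at. 99% into the stretch of the path in which the bonds change, the electronic energy at B3LYP-D3(BJ)/def2-SVP in the gas phase stands at 23.8 kcal/mol below the minimum at the reactant end of the path; C9-C8 is 1.62 Å long (bond order 0.92).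

At 99% of that stretch the path is not yet at its end: the energy there lies 9.3 kcal/mol above the minimum at the product end of the path. The step has a reaction energy in electronic energy between the minima at the two ends of the path at B3LYP-D3(BJ)/def2-SVP in the gas phase that comes to -33.1 kcal/mol.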